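Which bonds are made and broken, and between which labelled atoms, in the step `CC(C)[S@@:3]([CH2:6][CH:8]=[CH2:9])=[O:2]>>CC(C)[S:3][O:2][CH2:9][CH:8]=[CH2:6]`?

The step drawn here, read from left to right, is a [2,3]-sigmatropic rearrangement of an allylic sulfoxide or selenoxide (the Mislow-Evans type).

One bond has to be made, C9-O2, and one has to be broken, C6-S3. Three further bonds change their order in the same step: C8-C6 rises to a double bond, C9-C8 drops to a single bond, and S3-O2 drops to a single bond.

The reactant `[CH2:9]=[CH:8][CH2:6][S@@:3](=[O:2])C(C)C` is a neutral, open-chain sulfoxide. Its sulfur, S3, carries three groups as drawn: the oxygen O2 by a double bond, an isopropyl group through the carbon bearing that group's two methyl groups, and an allyl chain through C6. S3 is drawn with a defined configuration. In the allyl chain, C6 is a methylene group joined to S3 and to C8; C8 bears one hydrogen and is doubly bonded to C9; and C9 is a terminal methylene group. O2 is bonded to S3 alone. The isopropyl group remains on S3, and none of its bonds changes. The reacting atoms are S3, O2, C9, C8 and C6, and at the saddle point they form a ring of five atoms.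

The product `[CH2:6]=[CH:8][CH2:9][O:2][S:3]C(C)C` is a neutral, open-chain allyl sulfenate ester. New in it are the link from O2 to C9 and the terminal double bond at C6. S3 now bears two groups, O2 and the isopropyl group, and O2 now bears S3 and C9.

In this class one molecule passes through the saddle point; level, geometries and harmonic frequencies: B3LYP-D3(BJ)/def2-SVP, gas phase; both barriers count from the reactant at its lowest located minimum.

Added here is the change in zero-point energy, the energy that a molecule's vibrations keep even at absolute zero.

A correction of -0.7 kcal/mol leads from 14.8 kcal/mol in electronic energy to 14.1 kcal/mol with zero-point energy.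

Four in five of 114 counted reactions of the class show a correction from -1.0 kcal/mol to -0.5 kcal/mol, median -0.7 kcal/mol.

A margin of 0.3 kcal/mol around the electronic barrier less 0.7 kcal/mol took in at least four in five of these reactions: keep it for a further reaction.

14.8 kcal/mol less 0.7 kcal/mol leaves 14.1 kcal/mol; computed: 14.1 kcal/mol; the gap, 0.0 kcal/mol, lies inside the margin. On the same geometries the more reliable ωB97M-V/def2-TZVP gives this step an electronic barrier of 27.4 kcal/mol.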